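The groups at the reacting atoms can be read straight off the drawing: `COc1ccccc1C[C:3]#[CH:8].C[S:6][OH:7]>>COc1ccccc1C/[CH:3]=[CH:8]/[S@@:6](C)=[O:7]`. The step drawn here, read from left to right, is a syn addition of a sulfenic acid to an alkyne over five centres, giving the vinyl sulfoxide. On the left stands the alkyne `[CH:8]#[C:3]Cc1ccccc1OC`, and its triple bond sits at the end of a chain: C8 carries one hydrogen, and C3 carries a methylene group that ties it to a benzene ring. That ring has a methoxy group on the carbon next to the one holding the methylene. The partner is the sulfenic acid `C[S:6][OH:7]`, with a methyl group and O7 on S6, and H7 on O7. On the right stands one molecule, the vinyl sulfoxide `COc1ccccc1C/[CH:3]=[CH:8]/[S@@:6](C)=[O:7]`, which holds the atoms of both partners. Two bonds are new there, C3-H7 and C8-S6, and O7-H7 is gone: H7 passes from O7 to C3. The triple bond C3-C8 of the alkyne is drawn as a double bond in the product. C3 now bears the former H7 and the methylene group, while C8 bears its own hydrogen and S6. The sulfur-oxygen bond, single in the acid, is drawn double. S6 also keeps its methyl group and is drawn with a defined configuration. The methylene group and S6 stand on opposite sides of the new double bond.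

Both levels are run on one set of geometries, from B3LYP-D3(BJ)/def2-SVP; each reaction energy is taken between the separate, relaxed molecules of the two sides; all energies are electronic energies in the gas phase. The reaction energy of this step is -29.7 kcal/mol at M06-2X/def2-TZVP, -32.7 kcal/mol at ωB97M-V/def2-TZVP; that is a shift of -3.0 kcal/mol. Within the class, over 289 counted steps, the shift has its median at -2.9 kcal/mol; -3.4 kcal/mol to -2.6 kcal/mol holds eight of ten; this step is among those counted and lies inside that span. With a further step of this class in hand, the class's rule gives its reaction energy at ωB97M-V/def2-TZVP as the one at M06-2X/def2-TZVP less 2.9 kcal/mol; the margin is 0.5 kcal/mol (how far the span above reaches from its median); it is the shift's spread that the margin measures: how near either level comes to the true value is another matter. Applied to this step, the rule turns -29.7 kcal/mol into -32.6 kcal/mol (less 2.9 kcal/mol); at ωB97M-V/def2-TZVP the calculation gives -32.7 kcal/mol; the difference, 0.1 kcal/mol, is inside the margin.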